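`CCO/[CH:4]=[CH:5]/[CH2:8][B:9](C)C`

The bond to be made, B9-C4, and the bond to be broken, B9-C8, are both read off `CCO/[CH:4]=[CH:5]/[CH2:8][B:9](C)C>>CCO[C@@H:4]([CH:5]=[CH2:8])[B:9](C)C`. The step drawn here, read from left to right, is a 1,3-borotropic shift of an allylboron compound. On the left stands an ethyl enol ether, its carbon-carbon double bond lying between C4 and C5, with the ethoxy oxygen and C8 drawn trans across it. C4 carries that oxygen and one hydrogen; C5 carries one hydrogen and the methylene carbon C8. C8 holds B9, the boron of a dimethylboryl group. On the right, C4 is a stereocentre, drawn with one configuration, and its four substituents are the ethoxy oxygen, a hydrogen, B9 and C5. C5-C4 drops to a single bond, and C8-C5 rises to a double bond. C5 and C8 now make up a vinyl group attached to C4, with C8 as its methylene end. The comparison is of electronic energies in the gas phase; one set of geometries, optimised at B3LYP-D3(BJ)/def2-SVP, serves both levels; each reaction energy is taken between the reactant and the product, each at its lowest located minimum. This step's reaction energy is 7.2 kcal/mol at B3LYP/def2-SVP and 6.1 kcal/mol at B3LYP-D3(BJ)/def2-SVP: the reaction energy shifts by -1.1 kcal/mol. Over 211 counted steps of this class, the shift has a median of -1.9 kcal/mol, eight of ten from -2.9 kcal/mol to -0.8 kcal/mol; this step, one of those counted, lies inside that span. On a further step of the class, the reaction energy at B3LYP-D3(BJ)/def2-SVP is estimated as the one at B3LYP/def2-SVP less 1.9 kcal/mol, usually to within 1.1 kcal/mol (how far the span above reaches from its median); what the margin covers is the shift's spread among the counted steps, not the error of either level. This step by the rule: 7.2 kcal/mol less 1.9 kcal/mol comes to 5.3 kcal/mol; the value computed at B3LYP-D3(BJ)/def2-SVP is 6.1 kcal/mol; the difference, 0.8 kcal/mol, is inside the margin.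

How often such an estimate holds was counted on some computed cases of the class; for further cases it may hold less often.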